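`COC(=O)[C:5](C#N)=[N+:1]=[N-:6].CS[C:3]#[CH:4]`

The question is which bonds change when this diazo compound meets this alkyne, and how the barrier of the step is corrected. The diazo carbon C5 of `COC(=O)[C:5](C#N)=[N+:1]=[N-:6]` bears a methyl ester group and a cyano group, and it is joined to N1, with N6 at the end of the chain. In `CS[C:3]#[CH:4]`, C3 bears a methylthio group through its sulfur atom and C4 bears a hydrogen. The reaction as drawn is `COC(=O)[C:5](C#N)=[N+:1]=[N-:6].CS[C:3]#[CH:4]>>COC(=O)[C@@:5]1(C#N)[N:1]=[N:6][CH:4]=[C:3]1SC`. The step drawn here, read from left to right, is a 1,3-dipolar cycloaddition of a diazo compound to an alkyne.

In the diazo unit, C5 is double-bonded to N1 and N1 is double-bonded to N6, with a formal positive charge on N1 and a formal negative charge on N6. The two alkyne carbons, C3 and C4, are joined by a triple bond. The ends of the three-atom chain, C5 and N6, each take up one alkyne carbon: C5 bonds to the carbon that bears the methylthio group, and N6 bonds to the carbon that bears the hydrogen. So two new bonds form in this step: C5-C3 forms and N6-C4 forms. C5-N1 drops to a single bond, and C3-C4 drops from a triple bond to a double bond. N1 and N6 are drawn double-bonded on both sides of the arrow. At the transition state the reacting atoms C5, N1, N6, C4 and C3 form a ring of five atoms, and the ester carbonyl group is s-cis to the reacting C5-N1 double bond. The product holds a new five-membered ring in which C5 is a saturated, stereogenic ring carbon that keeps the ester and cyano groups, and the methylthio group and the hydrogen now sit on a ring double bond.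

Counted from the separated molecules; in this class two molecules meet at the saddle point; all at B3LYP-D3(BJ)/def2-SVP in the gas phase, the geometries and harmonic frequencies too. The energy that vibrations keep at absolute zero, the zero-point energy, differs between starting point and saddle point: that difference is added. 14.5 kcal/mol in electronic energy, 15.0 kcal/mol with zero-point energy: a correction of +0.5 kcal/mol. Four in five of 227 counted reactions of the class show a correction from +0.5 kcal/mol to +1.2 kcal/mol, median +0.8 kcal/mol. What to try on a further reaction of the class: add 0.8 kcal/mol, allow a margin of 0.4 kcal/mol; at least four cases in five stayed inside that. Here: 14.5 kcal/mol plus 0.8 kcal/mol makes 15.3 kcal/mol, against 15.0 kcal/mol computed: 0.3 kcal/mol apart, inside the margin.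

How often such an estimate holds was counted on some computed cases of the class; for further cases it may hold less often.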